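Reading the drawing first: `NCCC[C@H](C)Nc1c2c([c:5]([O-:4])c(c1)OC)cccn2.[CH3:9][Br:6]>>[O:4]([CH3:9])[c:5]1c2cccnc2c(N[C@H](CCCN)C)cc1OC.[Br-:6]`. O4 carries the negative formal charge and sits on ring carbon C5. One ring neighbour of C5 bears a methoxy group, and the other is a ring-fusion carbon of the bicyclic ring system. The amino side chain stands on the ring carbon opposite C5. In the bromomethane, C9 carries three hydrogens and Br6. The drawing has O4-C9 as the new bond and C9-Br6 as the bond that breaks, and Br6 leaves as an anion.

As drawn, the step is a displacement of halide from an alkyl halide by an aryloxide.

How high is the barrier of this step? Does that number stay put when the kind of energy changes? And does it stay put when the zero of the count moves?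

Convention for these notes: the measure is gas-phase electronic energy, from the separated molecules, if nothing else is said. The energies and geometries are those of the neural network potential OrbMol v2. On that footing the step faces a 4.5 kcal/mol barrier in electronic energy above the isolated molecules. The barrier is that of one starting conformer.

Now the kind of energy. In the treatment of low modes after Grimme, each vibration's entropy lies between that of a harmonic oscillator and that of a free rotor, the softer the vibration the closer to the rotor, while zero-point energy and enthalpy stay harmonic. With that treatment the same saddle point stands at a 16.3 kcal/mol barrier in free energy (low modes after Grimme, 298 K, 1 atm) above the isolated molecules. As a shift between the two kinds, free energy in place of electronic energy lifts the barrier counted from the separate molecules by 11.8 kcal/mol.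

Now the zero itself. Besides the separate molecules, the two partners together form a minimum of their own, and the count can begin there. Here the step faces a 14.7 kcal/mol barrier in electronic energy above the complex of the two partners. The electronic barrier is 10.2 kcal/mol higher from the complex of the two partners than from the isolated molecules. Back in free energy, the same saddle point carries a 15.4 kcal/mol barrier in free energy above the two partners' complex. The potential was fitted to ωB97M-V/def2-TZVPD.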